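Start with what the forecaster had on its desk. It could see two structures, the bonds that change, the level of theory and the medium. It could see no number from the calculation: no energy, no length, no bond order. Put yourself in that seat and look at the drawing with me.

Here is the reaction: `C[C:4]([CH:1]=[CH2:8])=[CH2:5].Fc1ccc(C[CH:9]=[O:6])cc1>>C[C:4]1=[CH:1][CH2:8][C@@H:9](Cc2ccc(F)cc2)[O:6][CH2:5]1`.

As drawn, from left to right, this step is a hetero-Diels-Alder reaction of a diene with a heterodienophile.

Partner A is `[CH2:8]=[CH:1][C:4](=[CH2:5])C`, which bears C1, C4, C5 and C8, and partner B is `[O:6]=[CH:9]Cc1ccc(F)cc1`, which bears O6 and C9.

What can you read off the drawing? In partner A, C1 is double-bonded to C8 and C4 is double-bonded to C5, and a methyl group stands on C4. In partner B, C9 carries a double bond to O6, and a methylene group joins C9 to a benzene ring that bears a fluorine. What has to happen? C8-C9 forms and C5-O6 forms, so a ring of six atoms closes. C1-C4 rises to a double bond. C8-C1 drops to a single bond, C4-C5 drops to a single bond, and C9-O6 drops to a single bond.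

How high would the climb be? The forecaster reasoned that the aldehyde was unactivated. It thought that the fluorinated ring stood too remote from C9 to lower the carbonyl orbital or to offer conjugation. It judged the methyl group of partner A to be a mild help at best. The forecaster concluded that this pairing would face a barrier above that of an activated case.

And the two new bonds? The forecaster expected them to be quite unequal at the saddle point. It reasoned that the carbon end of the carbonyl group would pair with C8, where it took the orbital coefficient of partner A to be largest, probably mistakenly, since the methyl group on C4 should put the largest HOMO coefficient on C5. That bond was expected to be well formed. The forecaster argued that the hard oxygen would bond reluctantly, and it expected C5-O6 to stay long.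

Where would the saddle point lie? The forecaster reasoned that one bond would be fairly formed and the other still distant, and it expected a reaction only modestly exothermic. It concluded that the saddle point should lie centrally between reactants and product.

Now open the calculation, and take the energies to begin with. Here the level is M06-2X/def2-TZVP//B3LYP-D3(BJ)/def2-SVP in the gas phase, energies are told in electronic energy with zero-point energy and a barrier is measured from the separated molecules, save where something else is named. The path computed for this step runs through the exo saddle point, though the endo one is lower in energy. How do the two ends of the step compare? The calculation has a -23.7 kcal/mol reaction energy at M06-2X/def2-TZVP//B3LYP-D3(BJ)/def2-SVP in the gas phase, in electronic energy with zero-point energy, between the separate, relaxed molecules of the two sides. And the climb? With the saddle point and the minima on both sides kept as optimised at B3LYP-D3(BJ)/def2-SVP, the barrier in electronic energy with zero-point energy above the separated molecules in the gas phase comes to 21.4 kcal/mol at B3LYP-D3(BJ)/def2-SVP, 19.5 kcal/mol at PBE0-D3(BJ)/def2-SVP, 23.2 kcal/mol at PBE0-D3(BJ)/def2-TZVP, 25.0 kcal/mol at ωB97X-D/def2-SVP and 28.5 kcal/mol at M06-2X/def2-TZVP. The blind forecast of 27.0 kcal/mol for the barrier in electronic energy with zero-point energy above the separated molecules at M06-2X/def2-TZVP//B3LYP-D3(BJ)/def2-SVP in the gas phase turned out 1.5 kcal/mol too low, which counts as a hit.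

How is that barrier built up? Take the saddle point apart into its two partners. The 27.4 kcal/mol of electronic energy to distort partner A, the 14.3 kcal/mol of electronic energy to distort partner B and the electronic interaction energy of -22.1 kcal/mol between them add up to the barrier of 19.6 kcal/mol in electronic energy above the separated molecules at B3LYP-D3(BJ)/def2-SVP in the gas phase. The electronic distortion energy of partner B at B3LYP-D3(BJ)/def2-SVP in the gas phase, 14.3 kcal/mol, is smaller than that of partner A, 27.4 kcal/mol. Try a surrounding continuum next. At B3LYP-D3(BJ)/def2-SVP, in electronic energy, the SMD (solvation model based on density) continuum model of toluene in place of the gas phase raises the barrier, counted from the separated molecules, by 1.3 kcal/mol. At B3LYP-D3(BJ)/def2-SVP, in electronic energy, the SMD (solvation model based on density) continuum model of acetonitrile in place of the gas phase raises the barrier, counted from the separated molecules, by 1.9 kcal/mol.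

Turn now to the geometry of the saddle point. The optimised structure has C8-C9 at 2.05 Å at the transition state. The forecast of 2.05 Å for C8-C9 turned out exactly right, which counts as a hit. The oxygen end of the new ring shows C5-O6 at 2.06 Å. The forecast of 2.25 Å for C5-O6 turned out 0.19 Å too long. For comparison, the product carries C8-C9 at 1.53 Å at the product end of the path and C5-O6 at 1.41 Å. The path has a single stage.

Next come the electrons. The bond orders are of Wiberg's kind, in the IAO basis and the charges are IAO charges, at B3LYP-D3(BJ)/def2-SVP. Partner A has given up 0.21 e of charge at the transition state, and partner B has taken up 0.21 e of charge at the transition state. On C5 you begin with a charge of -0.28 e on C5 at the reactant end of the path and arrive at a charge of -0.13 e on C5 at the transition state.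

What about the bonds themselves? The calculation assigns a bond order of 0.46 for C8-C9 and a bond order of 0.34 for C5-O6. Within partner A you find a bond order of 1.39 for C1-C4, a bond order of 1.43 for C8-C1 and a bond order of 1.46 for C4-C5. The carbonyl group of partner B has a bond order of 1.45 for C9-O6. Against the two ends of the path, C8-C9 stands at 47% of its change in bond order, and C5-O6 stands at 35% of its change in bond order. The two forming bonds have made 41% of their change in bond order on average.

Where, then, does the saddle point stand between the two ends? The blind forecast that the transition state would be central holds: the saddle point is central.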